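Problem as set: for `[H]/N=[C:1](\[C:8]#N)[NH:5][C:7](=O)O>>N#[C:8][C:7](=O)O.N=[C:1]=[NH:5]`, how high is the barrier above the reactant, and where does the saddle point sit between the two sides? Give the answer in the following convention. Bond orders (Wiberg, IAO basis) and IAO charges are ours, at B3LYP-D3(BJ)/def2-SVP on the geometries of the RGD1 data set. The saddle point and the energies are that set's own: electronic energies at B3LYP-D3/TZVP in the gas phase, each side as the set optimised it, each molecule on its own. The set assigned the saddle point to this reaction with a trained classifier, and it reports no path followed from it at a DFT level.

Solution. Read the structures before anything else. In the reactant, C1 carries the cyano carbon C8 and the nitrogen N5, and N5 carries the carboxyl carbon C7. In the products, C8 is bonded to C7 in one molecule, and C1 and N5 sit in the other. So C7-C8 forms, while C1-C8 breaks and N5-C7 breaks. The reacting atoms C8, C1, N5 and C7 make a ring of four atoms at the transition state.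

What to expect from that? The forecaster reasoned that the cyano carbon could take up negative charge and that C7 should accept it readily, which would keep the cost in check. It also argued that the four-membered arrangement would be expensive, and it expected the barrier to be high for that reason. The forecaster pictured C1-C8 as considerably stretched at the saddle point. It thought that N5-C7 would be only moderately elongated there.

Now the computed geometry. The saddle point shows lengths of 2.00 Å for C7-C8 and 2.30 Å for C1-C8 and 1.54 Å for N5-C7 at the transition state. For the bond from C1 to the cyano carbon, the forecast of 2.05 Å for C1-C8 came out 0.25 Å too short. The forecast of 1.70 Å for N5-C7 came out 0.16 Å too long. On how far each breaking bond has come: C1-C8 has made 86% of its change in bond order, and N5-C7 has made 32% of its change in bond order. The new bond is next: C7-C8 has made 41% of its change in bond order. As for position, the three forming and breaking bonds have made 53% of their change in bond order on average, and the saddle point is central.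

Then the energies. The calculation finds a 78.9 kcal/mol barrier above the reactant. On that height, the blind forecast of 52.0 kcal/mol for the barrier came out 26.9 kcal/mol too low. The two sides are set apart by a reaction energy that comes to 28.2 kcal/mol. The back reaction has a reverse barrier above the separate products that comes to 50.7 kcal/mol.

In short: a barrier of 78.9 kcal/mol above the reactant at B3LYP-D3/TZVP; a central transition state.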